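Here is what I have: `CC[N:6]=[N+:8]=[N-:3].C[C:4](C)=[CH:2][N+](=O)[O-]>>CC[N:6]1[N:8]=[N:3][C@H:2]([N+](=O)[O-])[C:4]1(C)C`. C2 carries the nitro group and one hydrogen. C4, its neighbour, carries two methyl groups. N6 carries the ethyl group. N3 is the terminal nitrogen of the azide, and N8 stands between N3 and N6. Two bonds must form: N6-C4 and N3-C2. C4-C2 drops to a single bond, and so does N6-N8. The product holds a five-membered ring.

As drawn, from left to right, this step is a 1,3-dipolar cycloaddition of an azide to an alkene.

Before any number, I go through the blind forecast. The forecaster reasoned that the nitro group would activate the alkene. The forecaster reasoned that the two methyl groups on C4 would make the alkene less reactive and push the barrier upward. It reasoned that two pi bonds would give way to two new single bonds, so the product should lie below the separated molecules. It expected the azide's lost stabilisation and the quaternary ring carbon to temper that gain.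

Now I need an energy. The level is ωB97M-V/def2-TZVP//B3LYP-D3(BJ)/def2-SVP in the gas phase and the energies are given in electronic energy, unless something else is named; a barrier is counted from the separated molecules. The saddle point gives a barrier in electronic energy above the separated molecules at ωB97M-V/def2-TZVP//B3LYP-D3(BJ)/def2-SVP in the gas phase that comes to 17.8 kcal/mol. The blind forecast of 22.0 kcal/mol for the barrier in electronic energy above the separated molecules at ωB97M-V/def2-TZVP//B3LYP-D3(BJ)/def2-SVP in the gas phase lies 4.2 kcal/mol over the calculated value.

That is one kind of energy, so I go on to the next. Zero-point energy comes first, and I write down a barrier in electronic energy with zero-point energy above the separated molecules at ωB97M-V/def2-TZVP//B3LYP-D3(BJ)/def2-SVP in the gas phase that comes to 18.9 kcal/mol. Enthalpy is next, with a barrier in enthalpy above the separated molecules at ωB97M-V/def2-TZVP//B3LYP-D3(BJ)/def2-SVP in the gas phase that comes to 18.2 kcal/mol. Then comes free energy, and I get a barrier in free energy (harmonic, 1 atm) above the separated molecules at ωB97M-V/def2-TZVP//B3LYP-D3(BJ)/def2-SVP in the gas phase that comes to 32.6 kcal/mol.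

In the treatment of low modes after Grimme, each vibration's entropy lies between that of a harmonic oscillator and that of a free rotor, the softer vibration coming closer to the rotor, while zero-point energy and enthalpy stay harmonic. That treatment brings a barrier in free energy (low modes after Grimme, 1 atm) above the separated molecules at ωB97M-V/def2-TZVP//B3LYP-D3(BJ)/def2-SVP in the gas phase that comes to 32.7 kcal/mol. Changing the standard state gives a barrier in free energy (harmonic, 1 M) above the separated molecules at ωB97M-V/def2-TZVP//B3LYP-D3(BJ)/def2-SVP in the gas phase that comes to 30.7 kcal/mol. With both changes in place, I have a barrier in free energy (low modes after Grimme, 1 M) above the separated molecules at ωB97M-V/def2-TZVP//B3LYP-D3(BJ)/def2-SVP in the gas phase that comes to 30.8 kcal/mol.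

Now I keep the geometries and change the level. On the geometries optimised at B3LYP-D3(BJ)/def2-SVP, the saddle point's and those of the minima on both sides, the barrier in electronic energy above the separated molecules in the gas phase comes to 12.5 kcal/mol at B3LYP-D3(BJ)/def2-SVP, 12.2 kcal/mol at B3LYP-D3(BJ)/6-31G(d), 15.3 kcal/mol at M06-2X/6-31G(d), 16.2 kcal/mol at PBE0-D3(BJ)/def2-TZVP and 17.8 kcal/mol at ωB97M-V/def2-TZVP. I take each against the geometry's own level. To begin, going from B3LYP-D3(BJ)/def2-SVP to B3LYP-D3(BJ)/6-31G(d)//B3LYP-D3(BJ)/def2-SVP, in electronic energy in the gas phase, moves the barrier, counted from the separated molecules, by 0.3 kcal/mol, which counts as about the same. Next in line, going from B3LYP-D3(BJ)/def2-SVP to M06-2X/6-31G(d)//B3LYP-D3(BJ)/def2-SVP, in electronic energy in the gas phase, raises the barrier, counted from the separated molecules, by 2.8 kcal/mol. Then going from B3LYP-D3(BJ)/def2-SVP to PBE0-D3(BJ)/def2-TZVP//B3LYP-D3(BJ)/def2-SVP, in electronic energy in the gas phase, raises the barrier, counted from the separated molecules, by 3.7 kcal/mol.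

Solvent comes last, and I take two continuum models for each of two media. First, going from the gas phase to a conductor-like polarizable continuum model of acetonitrile at B3LYP-D3(BJ)/def2-SVP, in electronic energy, raises the barrier, counted from the separated molecules, by 1.6 kcal/mol. Second, going from the gas phase to the SMD (solvation model based on density) continuum model of acetonitrile at B3LYP-D3(BJ)/def2-SVP, in electronic energy, moves the barrier, counted from the separated molecules, by 0.7 kcal/mol, which counts as about the same. Third, going from the gas phase to a conductor-like polarizable continuum model of toluene at B3LYP-D3(BJ)/def2-SVP, in electronic energy, moves the barrier, counted from the separated molecules, by 1.0 kcal/mol, which counts as about the same. Fourth, going from the gas phase to the SMD (solvation model based on density) continuum model of toluene at B3LYP-D3(BJ)/def2-SVP, in electronic energy, moves the barrier, counted from the separated molecules, by 0.3 kcal/mol, which counts as about the same.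

Where does the step lead? The path has a -23.6 kcal/mol reaction energy in electronic energy between the minima at the two ends of the path at ωB97M-V/def2-TZVP//B3LYP-D3(BJ)/def2-SVP in the gas phase. I also note a -17.5 kcal/mol reaction energy in electronic energy between the minima at the two ends of the path at B3LYP-D3(BJ)/def2-SVP in the gas phase. The two sides show a -29.2 kcal/mol reaction energy in electronic energy between the separate, relaxed molecules of the two sides at ωB97M-V/def2-TZVP//B3LYP-D3(BJ)/def2-SVP in the gas phase. The blind forecast of -25.0 kcal/mol for the reaction energy in electronic energy between the separate, relaxed molecules of the two sides at ωB97M-V/def2-TZVP//B3LYP-D3(BJ)/def2-SVP in the gas phase lies 4.2 kcal/mol over the calculated value.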